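The chloro member: `Cl[C:8]([CH:4]=[C:10]=[O:5])=[O:6].Cl[C:7]#[CH:3]>>Cl[c:8]1[cH:4][c:10](=[O:5])[cH:3][c:7](Cl)[o:6]1`. The ethoxy member: `Cl[C:8]([CH:4]=[C:10]=[O:5])=[O:6].CCO[C:7]#[CH:3]>>CCO[c:7]1[o:6][c:8](Cl)[cH:4][c:10](=[O:5])[cH:3]1`.

Read from left to right, both reactions drawn here are of one class: each is a [4+2] cycloaddition of an alpha-oxoketene with an alkyne to a 4H-pyran-4-one.

The two structures differ at one position: the alkyne carbon C7 bears a chlorine atom in the chloro member and an ethoxy group, attached through its oxygen, in the ethoxy member. The other alkyne carbon, C3, carries a hydrogen in both. The alkyne's partner is the same molecule in both reactions: C8 bears a chlorine atom, is double-bonded to O6 and singly bonded to C4, while C4 is double-bonded to C10, which is double-bonded to O5. In both members two bonds form, O6-C7 and C10-C3, and no bond breaks outright. In the same step O6-C8 drops to a single bond, C4-C10 drops to a single bond, and C8-C4 rises to a double bond. The triple bond C7-C3 ends as a double bond. The changed group therefore sits directly on an atom that gains a bond. Each product is a six-membered ring with one ring oxygen and one ketone carbon. The ring oxygen O6 stands between C8, with its chlorine, and C7, which holds chlorine in the chloro member's product and the ethoxy group in the ethoxy member's product, and C10 carries O5.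

The numbers compared are electronic energies in the gas phase; either member's barrier starts from the separated molecules; the geometries come from B3LYP-D3(BJ)/def2-SVP for both levels; gaps of 1.0 kcal/mol or less are left uncalled.

The chloro member comes to a barrier of 24.6 kcal/mol at M06-2X/def2-TZVP, the ethoxy member to one of 6.9 kcal/mol: the two lie 17.7 kcal/mol apart, and the ethoxy member has the lower barrier.

The chloro member's barrier stands at 24.0 kcal/mol and the ethoxy member's at 6.8 kcal/mol at ωB97M-V/def2-TZVP; between the two lies a gap of 17.2 kcal/mol, the ethoxy member being the lower.

From M06-2X/def2-TZVP to ωB97M-V/def2-TZVP the chloro member's barrier moves by -0.6 kcal/mol and the ethoxy member's by -0.1 kcal/mol; the ethoxy member's barrier less the chloro member's makes a gap of -17.7 kcal/mol before the change and of -17.2 kcal/mol after, a move of 0.5 kcal/mol.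

Among 333 counted pairs that 229 reactions of the class form, a barrier's move has a median size of 0.9 kcal/mol, a gap's move one of 0.3 kcal/mol, and eight of ten gaps move by no more than 0.5 kcal/mol; where the gap is called at M06-2X/def2-TZVP, in 231 pairs, the order holds at ωB97M-V/def2-TZVP in 212, turns in none and is too close to call in 19; this pair is one of those counted.

As for a further pair of this class, carry the gap over from M06-2X/def2-TZVP to ωB97M-V/def2-TZVP unchanged and allow 0.5 kcal/mol, which covers eight cases of ten; the barriers themselves move at least twice as far: 0.9 kcal/mol in the median against 0.3 kcal/mol; the 0.5 kcal/mol comes from the spread of the gaps' moves and holds nothing of the error of either level.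

With 0.5 kcal/mol, the move of this pair's gap lies within the 0.5 kcal/mol that eight of ten keep; and the order stands: the lower barrier is the ethoxy member's at M06-2X/def2-TZVP and at ωB97M-V/def2-TZVP.

How often such an estimate holds was counted on some computed cases of the class; for further cases it may hold less often.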